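Which bonds have to be made and broken, by atom label, comes straight from the drawn step: `[NH:8]=[CH2:9].C=[C:5]=[CH:1][CH:7](N)N>>C=[C:5]([CH:1]=[C:7](N)N)[CH2:9][NH2:8]`. The steps of its class are taken from two public data sets and computed anew: those in which the same pattern of bonds between the same elements forms, breaks and changes in order.

Two partners go in. `[CH2:9]=[NH:8]` is methanimine, the parent imine: N8 and C9 are joined by a double bond, with one hydrogen on N8, two hydrogens on C9, and nothing else on either atom. `C=[C:5]=[CH:1][CH:7](N)N` is an allene on a chain of four carbons. Its methylene end is double-bonded to C5, the central allene carbon, which bears no hydrogen. C5 is double-bonded in turn to C1, which bears one hydrogen. C1 is joined by a single bond to C7, a saturated carbon, and C7 carries two amino groups and the hydrogen H7.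

Two bonds form. C9-C5 is a new bond, and it joins the imine carbon to the central allene carbon. N8-H7 is the other new bond. One bond breaks: C7-H7 is lost, so H7 passes from C7 to the imine nitrogen. Three bonds change order in the same step: C9-N8 drops to a single bond, C5-C1 drops to a single bond, and C7-C1 rises to a double bond. The double bond from C5 to its methylene end stays as drawn. At the saddle point the reacting atoms form a ring of six atoms: C9, C5, C1, C7, H7 and N8.

The product, `C=[C:5]([CH:1]=[C:7](N)N)[CH2:9][NH2:8]`, is an open-chain diene with a new aminomethyl arm on C5. N8 is now a primary amine nitrogen with two hydrogens, and C7 bears its two amino groups and no hydrogen.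

Geometries from B3LYP-D3(BJ)/def2-SVP; on them electronic energies in the gas phase, barriers from the separated molecules. 28.1 kcal/mol at M06-2X/def2-TZVP, 29.4 kcal/mol at ωB97M-V/def2-TZVP: this step's barrier moves by +1.3 kcal/mol between the two. The class's own record, 52 steps computed alike: a median move of +1.4 kcal/mol, eight of ten from +0.3 kcal/mol to +2.1 kcal/mol: this step lies inside that span. The barrier at M06-2X/def2-TZVP with the class's median added came within 1.1 kcal/mol of the barrier at ωB97M-V/def2-TZVP in eight of ten or more of these steps: allow for as much on a next step of the class. For this step the sum is 29.5 kcal/mol and the barrier at ωB97M-V/def2-TZVP 29.4 kcal/mol: 0.1 kcal/mol apart, within the allowance; with nothing added the two barriers lie 1.3 kcal/mol apart; this step is one of the 52 steps counted.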